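The forecaster had no number from the calculation: no energy, no length, no charge. It had the structures, the labels on the reacting atoms, the list of bonds that change, the level, the medium and the question.

The step as drawn is `CCOC(=O)c1cn[c:8]([N:9]=[N+:1]=[N-:5])[n:3]c1>>CCOC(=O)c1cn[c:8]2[n:9][n:1][n:5][n:3]2c1`.

What can be read off these structures? On the left, a six-membered pyrimidine ring carries an azide chain on C8. The chain runs from N9 through N1 to N5, with a formal plus charge on N1 and a formal minus charge on N5. N3 is a ring nitrogen bonded to C8, and the ester group stands on the ring carbon opposite C8. On the right, a new five-membered ring is fused to the six-membered ring. N5, the open end of the chain, is now bonded to N3, and the new bond is N3-N5.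

The step drawn here, read from left to right, is an azide-tetrazole ring closure.

How high should the barrier be? The forecaster reasoned that the lone pair on N3 would attack N5 in a single concerted event. It expected the barrier to come from the cost of bending the azide chain toward the ring and from the loss of the bonding the chain had when open. The nucleophilic strength of N3 should also count. The ester group was thought to weaken N3 as a nucleophile and to push the barrier up. The forecaster argued that the same group should also help to carry the negative character developing on the chain, which would partly offset that push. The closure should need the azide pointing toward N3. The forecaster guessed that the lowest minimum would be the other rotamer, and it added a conformational cost to the barrier. From all this the forecaster concluded on one figure for the barrier.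

Where should the new bond stand at the transition state? The forecaster expected N3-N5 to be inside van der Waals contact yet clearly longer than the finished bond. It judged that this would put the saddle midway between the bent reactant and the closed product. The forecaster concluded that the transition state would be central.

How high is the barrier, then? Unless something else is named, an energy here is an electronic energy at B3LYP-D3(BJ)/def2-TZVP on geometries from B3LYP-D3(BJ)/def2-SVP in the gas phase, and a barrier is counted from the reactant at its lowest located minimum. For this closure, keeping the structures of the saddle point and of the minima on both sides as B3LYP-D3(BJ)/def2-SVP gave them, the barrier in electronic energy above the reactant at its lowest located minimum in the gas phase is 24.8 kcal/mol at B3LYP-D3(BJ)/def2-SVP, 22.5 kcal/mol at B3LYP/6-31G(d), 26.7 kcal/mol at M06-2X/6-311+G(d,p), 25.3 kcal/mol at M06-2X/6-31G(d) and 24.6 kcal/mol at B3LYP-D3(BJ)/def2-TZVP. The blind forecast of 20.0 kcal/mol for the barrier in electronic energy above the reactant at its lowest located minimum at B3LYP-D3(BJ)/def2-TZVP//B3LYP-D3(BJ)/def2-SVP in the gas phase was 4.6 kcal/mol too low.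

Does a continuum around the molecule move that figure? To begin with, going from the gas phase to a conductor-like polarizable continuum model of acetonitrile at B3LYP-D3(BJ)/def2-SVP, in electronic energy, lowers the barrier, counted from the reactant at its lowest located minimum, by 1.7 kcal/mol. The second model of that medium adds this: going from the gas phase to the SMD (solvation model based on density) continuum model of acetonitrile at B3LYP-D3(BJ)/def2-SVP, in electronic energy, lowers the barrier, counted from the reactant at its lowest located minimum, by 2.6 kcal/mol. With the other medium, going from the gas phase to a conductor-like polarizable continuum model of toluene at B3LYP-D3(BJ)/def2-SVP, in electronic energy, moves the barrier, counted from the reactant at its lowest located minimum, by 0.8 kcal/mol, which counts as about the same. Its second model completes the set: going from the gas phase to the SMD (solvation model based on density) continuum model of toluene at B3LYP-D3(BJ)/def2-SVP, in electronic energy, lowers the barrier, counted from the reactant at its lowest located minimum, by 1.5 kcal/mol.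

What separates the two ends of the step? Here the calculation places a 6.9 kcal/mol reaction energy in electronic energy between the separate, relaxed molecules of the two sides at B3LYP-D3(BJ)/def2-TZVP//B3LYP-D3(BJ)/def2-SVP in the gas phase.

How long is the new bond along the way? For this pair of nitrogens the path offers N3-N5 measuring 1.35 Å at the product end of the path and N3-N5 measuring 1.94 Å at the transition state. The forecast of 2.05 Å for N3-N5 was 0.11 Å too long, which counts as a hit.

What remains is the look of the transition state. The charges are IAO charges and the bond orders are of Wiberg's kind, in the IAO basis, at B3LYP-D3(BJ)/def2-SVP. The ring end of the new bond carries -0.33 e on N3 at the reactant end of the path, then -0.19 e on N3 at the transition state. The chain end carries -0.11 e on N5 at the reactant end of the path, then -0.05 e on N5 at the transition state. The three bonds on the list stand there as N3-N5 with a bond order of 0.47, C8-N9 with a bond order of 1.23 and N1-N5 with a bond order of 2.09. Along the path the bonds change in one stage. N3-N5 has made 39% of its change in bond order at the transition state. The blind forecast that the transition state would be central does not hold: the transition state is early.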